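Read off the drawing, `C/[N:2]=[N+:9](\C)[N-:6]c1ccccc1.[CH2:4]=[CH2:1]>>C[N:2]1[N:9](C)[N:6](c2ccccc2)[CH2:1][CH2:4]1` puts a methyl group on N2, a methyl group on N9 and a phenyl group on N6, and nothing beyond hydrogen on C4 and C1. As drawn, from left to right, this step is a 1,3-dipolar cycloaddition of an azimine to an alkene. The molecule `C/[N:2]=[N+:9](\C)[N-:6]c1ccccc1` is an open chain of three nitrogen atoms, with a double bond between N2 and N9 and a single bond between N9 and N6. N9 carries the formal positive charge and N6 the formal negative charge. The alkene `[CH2:4]=[CH2:1]` consists of two methylene ends, C4 and C1, joined by a double bond. These two ends are alike as drawn, so the labels alone tell them apart, whereas the two terminal nitrogens differ in their group and in their charge. The product side holds one molecule, `C[N:2]1[CH2:4][CH2:1][N:6](c2ccccc2)[N:9]1C`, with a saturated ring of five atoms. Two bonds are new: N2-C4 joins the methyl-bearing terminal nitrogen to one methylene end, and N6-C1 joins the phenyl-bearing nitrogen to the other. N2-N9 drops to a single bond, and C4-C1 drops to a single bond. No bond breaks outright. The drawn product is neutral, with no formal charge on N9 or N6. A reaction energy here is the product side's energy less the reactant side's, taken between the separate, relaxed molecules of the two sides; the class is one in which two molecules become one; a single level serves throughout, B3LYP-D3(BJ)/def2-SVP in the gas phase, for geometries and harmonic frequencies too; 298.15 K, every species an ideal gas at 1 atm. A correction of +17.3 kcal/mol leads from this step's reaction energy of -48.4 kcal/mol in electronic energy to -31.1 kcal/mol in free energy. Two molecules end as one, so free motion has turned into vibration: the entropy term alone comes to +13.4 kcal/mol; the remaining +3.9 kcal/mol of the correction comes from zero-point energy and thermal enthalpy. Whatever the class, over 22,021 computed steps in which two molecules become one, the largest with 28 non-hydrogen atoms, the correction has a median of +18.1 kcal/mol, and four in five lie between +16.1 kcal/mol and +19.7 kcal/mol; a step of an unknown class can go by this: add 18.1 kcal/mol to its electronic reaction energy, give or take 2.0 kcal/mol. That margin comes from the classes counted, most of them cycloadditions, and does not hold for every class: many steps that join two molecules add only about 15 kcal/mol. The 232 steps counted for this class have their median correction at +19.0 kcal/mol, and four in five of the corrections lie between +17.4 kcal/mol and +19.8 kcal/mol; the step told here stands under that range. With the class known, add 19.0 kcal/mol to a further step's electronic reaction energy to get the one in free energy, with a margin of 1.6 kcal/mol (how far that range reaches from its median); the two margins come from how far the corrections scatter; the error of the level itself is in neither. This step by the coarser rule: -30.3 kcal/mol, against -31.1 kcal/mol from the calculation, a gap of 0.8 kcal/mol, inside that rule's margin of 2.0 kcal/mol. Worked with the class's median, -48.4 kcal/mol plus 19.0 kcal/mol comes to -29.4 kcal/mol, 1.7 kcal/mol from the computed -31.1 kcal/mol, outside the class's margin of 1.6 kcal/mol; on this step the rule by the count of molecules is the closer of the two.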